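Student: In `N=[C:7]=[CH2:8].[H]/N=[C:4]1/CC[C:9]1=O>>[H]/N=[C:4]1/CC[C:9](=O)[CH2:8]/[C:7]1=N\[H]`, which bonds have to be made and broken, and how high is the barrier?

Tutor: The bonds to make are C8-C9 and C7-C4, and the bond to break is C9-C4. Two carbon-carbon bonds form, a carbon-carbon bond breaks and a carbon-carbon double bond becomes a single bond: this pattern the step shares with the other members of its class, steps that start from two molecules, all from a public data set, all recomputed at one level. The class takes in which changing bonds share an atom and leaves out all else in a structure; in size the members go up to 10 non-hydrogen atoms.

Take the open-chain partner, `N=[C:7]=[CH2:8]`. Its three non-hydrogen atoms form a chain: C8 is a methylene end, double-bonded to C7, and C7 is double-bonded to a nitrogen that bears one hydrogen. C7 itself bears no hydrogen. The other partner, `[H]/N=[C:4]1/CC[C:9]1=O`, is a four-membered ring of carbon atoms. C4 and C9 are neighbours in that ring: C4 bears a doubly bonded nitrogen with one hydrogen, and C9 bears a doubly bonded oxygen. The remaining two ring atoms are methylene groups. C8-C7 drops to a single bond. At the saddle point the reacting atoms C4, C7, C8 and C9 form a ring of four atoms. The product has a new six-membered ring. In it C8 is a methylene group bonded to C7 and C9, and C7 and C4 are neighbours, each bearing a doubly bonded nitrogen with one hydrogen.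

One level throughout, B3LYP-D3(BJ)/def2-SVP, geometries and harmonic frequencies included; 298.15 K, ideal gases at 1 atm each; in this class two molecules meet at the saddle point; each barrier is taken from the separated molecules. Three terms lead from the electronic barrier to the free energy of activation: zero-point energy, thermal enthalpy, and minus the temperature times the entropy, each as a change. This step's barrier is 45.3 kcal/mol in electronic energy and 57.4 kcal/mol in free energy: a correction of +12.1 kcal/mol. Taken alone the entropy term amounts to +12.4 kcal/mol; joining two freely moving molecules into one unit at the saddle point trades translation and rotation for vibration. In the 186 steps counted for this class the median correction is +13.8 kcal/mol, four in five from +12.2 kcal/mol to +15.2 kcal/mol; this step's correction lies under that range. The rule to carry over: electronic barrier plus 13.8 kcal/mol gives the barrier in free energy, within 1.6 kcal/mol for at least four in five counted steps. Tried on this step: 45.3 kcal/mol and 13.8 kcal/mol add up to 59.1 kcal/mol; the calculation gives 57.4 kcal/mol: 1.7 kcal/mol off, outside the margin.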